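`COC[C@@H:4]1[CH2:7][C:8](c2ccccc2)=[N:2]1`

The bonds that change are C7-C4, C7-C8, N2-C4 and C8-N2, in the step `COC[C@@H:4]1[CH2:7][C:8](c2ccccc2)=[N:2]1>>COC/[CH:4]=[N:2]/[C:8](c1ccccc1)=[CH2:7]`. C7-C4 breaks. C7-C8 rises to a double bond, and N2-C4 rises to a double bond as well. C8-N2 drops to a single bond. No new bond forms as drawn, and no atom enters or leaves.

The reactant is a four-membered ring with a phenyl group on one carbon and a methoxymethyl arm on another. C4 carries the arm, C8 carries the phenyl group, and C7 is the methylene of the ring. C4 is a stereocentre as drawn in the reactant and is one no longer in the product, where C7, C8, N2 and C4 make an open chain with a double bond at each end.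

The step drawn here, read from left to right, is a four-electron ring opening of a 1-azetine.

When I read a computed barrier for a step like this, I want to know what sort of number I have in front of me. How high is the saddle point between ring and chain? Is that height one number or several? What happens to it when the energy is counted another way, and when the method or the medium is changed? Every number below belongs to one and the same saddle point.

First the bookkeeping: energies are given in electronic energy at ωB97M-V/def2-TZVP//B3LYP-D3(BJ)/def2-SVP in the gas phase, unless something else is named, and a barrier is counted from the reactant at its lowest located minimum. The calculation gives the ring opening a barrier of 35.4 kcal/mol in electronic energy above the reactant at its lowest located minimum at ωB97M-V/def2-TZVP//B3LYP-D3(BJ)/def2-SVP in the gas phase.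

Now I go from one kind of energy to the next. With zero-point energy counted, the step has a barrier of 33.2 kcal/mol in electronic energy with zero-point energy above the reactant at its lowest located minimum at ωB97M-V/def2-TZVP//B3LYP-D3(BJ)/def2-SVP in the gas phase.

The enthalpy of activation is the heat taken up at constant pressure in carrying the reactant to the saddle point. For this step the enthalpy entry is a barrier of 33.3 kcal/mol in enthalpy above the reactant at its lowest located minimum at ωB97M-V/def2-TZVP//B3LYP-D3(BJ)/def2-SVP in the gas phase.

Free energy in the harmonic treatment gives a barrier of 33.0 kcal/mol in free energy (harmonic, 1 atm) above the reactant at its lowest located minimum at ωB97M-V/def2-TZVP//B3LYP-D3(BJ)/def2-SVP in the gas phase. Changing the standard state gives a barrier of 33.0 kcal/mol in free energy (harmonic, 1 M) above the reactant at its lowest located minimum at ωB97M-V/def2-TZVP//B3LYP-D3(BJ)/def2-SVP in the gas phase. With the low modes treated after Grimme, the step has a barrier of 33.1 kcal/mol in free energy (low modes after Grimme, 1 atm) above the reactant at its lowest located minimum at ωB97M-V/def2-TZVP//B3LYP-D3(BJ)/def2-SVP in the gas phase. The other standard state then gives a barrier of 33.1 kcal/mol in free energy (low modes after Grimme, 1 M) above the reactant at its lowest located minimum at ωB97M-V/def2-TZVP//B3LYP-D3(BJ)/def2-SVP in the gas phase.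

Next I keep the structures and swap the method. With the saddle point and the minima on both sides kept as optimised at B3LYP-D3(BJ)/def2-SVP, the barrier in electronic energy above the reactant at its lowest located minimum in the gas phase comes to 33.6 kcal/mol at B3LYP-D3(BJ)/def2-SVP, 35.2 kcal/mol at M06-2X/6-311+G(d,p), 35.0 kcal/mol at M06-2X/def2-TZVP, 36.5 kcal/mol at ωB97X-D/def2-TZVP and 35.4 kcal/mol at ωB97M-V/def2-TZVP.

Method by method, set against B3LYP-D3(BJ)/def2-SVP, M06-2X/6-311+G(d,p)//B3LYP-D3(BJ)/def2-SVP raises the barrier, counted from the reactant at its lowest located minimum, by 1.6 kcal/mol, both in electronic energy in the gas phase. In the same way, set against B3LYP-D3(BJ)/def2-SVP, M06-2X/def2-TZVP//B3LYP-D3(BJ)/def2-SVP raises the barrier, counted from the reactant at its lowest located minimum, by 1.4 kcal/mol, both in electronic energy in the gas phase. The third comparison runs likewise: set against B3LYP-D3(BJ)/def2-SVP, ωB97X-D/def2-TZVP//B3LYP-D3(BJ)/def2-SVP raises the barrier, counted from the reactant at its lowest located minimum, by 2.9 kcal/mol, both in electronic energy in the gas phase.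

Solvent comes last, and I take the two solvents one at a time, each with two models. Going from the gas phase to a conductor-like polarizable continuum model of acetonitrile at B3LYP-D3(BJ)/def2-SVP, in electronic energy, moves the barrier, counted from the reactant at its lowest located minimum, by 0.1 kcal/mol, which counts as about the same. With the second model of that solvent, going from the gas phase to the SMD (solvation model based on density) continuum model of acetonitrile at B3LYP-D3(BJ)/def2-SVP, in electronic energy, moves the barrier, counted from the reactant at its lowest located minimum, by 0.7 kcal/mol, which counts as about the same. For the other solvent, going from the gas phase to a conductor-like polarizable continuum model of toluene at B3LYP-D3(BJ)/def2-SVP, in electronic energy, moves the barrier, counted from the reactant at its lowest located minimum, by 0.1 kcal/mol, which counts as about the same. Its second model gives this: going from the gas phase to the SMD (solvation model based on density) continuum model of toluene at B3LYP-D3(BJ)/def2-SVP, in electronic energy, moves the barrier, counted from the reactant at its lowest located minimum, by 0.8 kcal/mol, which counts as about the same.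

Where does the step lead?

The ring opening has a reaction energy in electronic energy between the minima at the two ends of the path at B3LYP-D3(BJ)/def2-SVP in the gas phase that comes to -2.4 kcal/mol.

The same path has a reaction energy in electronic energy between the minima at the two ends of the path at ωB97M-V/def2-TZVP//B3LYP-D3(BJ)/def2-SVP in the gas phase that comes to 0.6 kcal/mol.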